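The bonds to be made and broken carry atom labels in the reaction as drawn: `C[S@@:3](=[O:9])[CH:5]1CCC(C(F)(F)F)(C(F)(F)F)C[CH2:7]1>>C[S:3][OH:9].FC(F)(F)C1(C(F)(F)F)CC[CH:5]=[CH:7]C1`. The step drawn here, read from left to right, is a sulfoxide syn elimination. One new bond appears on the product side, H7-O9, and two are gone, H7-C7 and C5-S3. The reactant, `C[S@@:3](=[O:9])[CH:5]1CCC(C(F)(F)F)(C(F)(F)F)C[CH2:7]1`, is a methyl sulfoxide on a saturated six-membered carbon ring: S3 bears a methyl group, the oxygen O9 and the ring carbon C5, and it is a stereocentre as drawn. C5 carries one hydrogen beside S3 and has two ring neighbours, C7 and a methylene group. C7 is itself a ring methylene group, with H7 as one of its two hydrogens. Another ring carbon bears two trifluoromethyl groups; one methylene group separates it from C7, and two separate it from C5. H7 passes from C7 to O9, an atom that is terminal in the reactant and bonded to both S3 and the former H7 on the product side. One product, `CSO`, is methanesulfenic acid, an open chain of methyl group, sulfur, oxygen and hydrogen; its sulfur-oxygen bond is drawn single, where the sulfoxide has it double, and its sulfur has two neighbours. The other product, `FC(F)(F)C1(C(F)(F)F)C[CH:7]=[CH:5]CC1`, is a six-membered ring with one double bond: C7-C5 rises to a double bond, and C5 and C7 each hold one hydrogen. All energies are electronic energies in the gas phase; the geometries come from B3LYP-D3(BJ)/def2-SVP and stay the same at both levels; a reaction energy is the difference between the separate, relaxed molecules of the two sides. This step's reaction energy reads 11.8 kcal/mol at B3LYP-D3(BJ)/def2-SVP and 16.6 kcal/mol at ωB97M-V/def2-TZVP, a shift of +4.8 kcal/mol. Over 121 counted steps of this class, the median shift is +6.0 kcal/mol and eight of ten fall between +4.6 kcal/mol and +7.3 kcal/mol; this step, one of those counted, lies inside that span. With a further step of this class in hand, its reaction energy at B3LYP-D3(BJ)/def2-SVP plus 6.0 kcal/mol stands for the one at ωB97M-V/def2-TZVP, with a margin of 1.4 kcal/mol, that span's farthest reach from its median; the margin is on the shift between the two levels alone, not on how accurate either level is. On this step: 11.8 kcal/mol plus 6.0 kcal/mol gives 17.8 kcal/mol; the calculation at ωB97M-V/def2-TZVP has 16.6 kcal/mol; the two values lie 1.2 kcal/mol apart, inside the margin; if the 6.0 kcal/mol is left out, the gap comes to 4.8 kcal/mol.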